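Two small molecules, each carrying a group right on a reacting atom: `COC(=O)[C:7]#[N+:8][N-:2]C.CO[C:9]#[CH:1]>>COC(=O)[c:7]1[n:8][n:2](C)[cH:1][c:9]1OC`. As drawn, from left to right, this step is a 1,3-dipolar cycloaddition of a nitrile imine to an alkyne.

The nitrile imine is `C[N-:2][N+:8]#[C:7]C(=O)OC`. Its three-atom chain runs C7, N8, N2. C7 carries a methyl ester group, attached through the ester's carbonyl carbon, and has no other substituent. N8, in the middle, carries the formal plus charge and bears no group. N2, at the other end, carries the formal minus charge and bears a methyl group. As drawn, a triple bond joins C7 to N8 and a single bond joins N8 to N2.

The alkyne is `[CH:1]#[C:9]OC`. A triple bond joins its two carbons. C9 bears the oxygen of a methoxy group, and C1 bears one hydrogen.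

The two ends of the chain pair up with the two alkyne carbons. The ester-bearing C7 joins the methoxy-bearing C9 in the new bond C7-C9. The methyl-bearing N2 joins the hydrogen-bearing C1 in the new bond N2-C1. Two bonds form and none breaks. With the ring written in alternating bonds, C7-N8 drops to a double bond, and C9-C1 drops to a double bond. The formal charges on N8 and N2 are gone.

What is new in the product, `COC(=O)c1nn(C)cc1OC`, is a five-membered ring of three carbons and two neighbouring nitrogens. The ester and methoxy groups stand on adjacent ring carbons, and the methyl group stands on the ring nitrogen next to the ring carbon that keeps its hydrogen.

Counted from the separated molecules; in this class two molecules meet at the saddle point; all at B3LYP-D3(BJ)/def2-SVP in the gas phase, the geometries and harmonic frequencies too. Added here is the change in zero-point energy, the energy that a molecule's vibrations keep even at absolute zero. The barrier goes from 5.9 kcal/mol in electronic energy to 6.3 kcal/mol with zero-point energy: by +0.4 kcal/mol. In the 108 reactions counted for this class the median correction is +0.8 kcal/mol, four in five from +0.5 kcal/mol to +1.1 kcal/mol. Among these reactions a correction of +0.8 kcal/mol brought the electronic barrier to the one with zero-point energy, within a margin of 0.3 kcal/mol, in at least four cases in five. For this reaction the sum is 6.7 kcal/mol, the computed barrier 6.3 kcal/mol: a gap of 0.4 kcal/mol, outside the margin.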